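Which bonds change in `CC(=O)N1[CH2:5][CH:1]=[C:4](C)[CH2:3]1>>CC(=O)n1[cH:5][cH:1][c:4](C)[cH:3]1.[H][H]`? The step drawn here, read from left to right, is a loss of dihydrogen from a five-membered ring (a 1,4-elimination across the ring). H5-H3 has to be made, and H5-C5 and C3-H3 have to be broken. The reactant is a dihydropyrrole: a ring of one nitrogen and four carbons, with an acetyl group on the nitrogen and a methyl group on one carbon of the ring's double bond. C5 and C3 are the ring carbons bonded to nitrogen, and each carries two hydrogens, H5 on C5 and H3 on C3 among them. C5 is bonded to C1, which carries one hydrogen; C3 is bonded to C4, which carries the methyl group. C1-C4, the double bond of the reactant, drops to a single bond. C5-C1 and C4-C3 each rise to a double bond. The product side holds dihydrogen, made of H5 and H3, and a pyrrole with the acetyl group on nitrogen and the methyl group on C4. By reaction energy is meant the difference between the separate, relaxed molecules of the two sides; both levels are run on one set of geometries, from B3LYP-D3(BJ)/def2-SVP; all energies are electronic energies in the gas phase. This step's reaction energy is 15.2 kcal/mol at B3LYP/def2-SVP and 16.9 kcal/mol at B3LYP-D3(BJ)/def2-SVP, a shift of +1.7 kcal/mol. Within the class, over 210 counted steps, the same change of level shifts the reaction energy by +1.7 kcal/mol in the median, by +1.4 kcal/mol to +2.1 kcal/mol in eight of ten; among those counted, this step lies inside that span. As to a further step of the class, add 1.7 kcal/mol to its reaction energy at B3LYP/def2-SVP to estimate the one at B3LYP-D3(BJ)/def2-SVP, allowing 0.4 kcal/mol (how far that span reaches from its median); such a margin covers the move from one level to the other and says nothing of the error left at the second. Worked on this step, 15.2 kcal/mol plus 1.7 kcal/mol makes 16.9 kcal/mol: the value at B3LYP-D3(BJ)/def2-SVP, to the tenth.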